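`COC(=O)c1ccc([C:3]2=[C:7](C)[CH2:1]S[CH2:8]2)cc1`

Two bonds have to break and one has to form here: H1-C1 and C8-H8 are lost and H1-H8 is the new bond, as drawn in `COC(=O)c1ccc([C:3]2=[C:7](C)[CH2:1]S[CH2:8]2)cc1>>COC(=O)c1ccc(-[c:3]2[c:7](C)[cH:1]s[cH:8]2)cc1.[H][H]`. The step drawn here, read from left to right, is a loss of dihydrogen from a five-membered ring (a 1,4-elimination across the ring).

Read the starting material around its ring. The five-membered ring holds sulfur between two methylene carbons, C1 and C8. C3 carries the benzene ring with its methyl ester at the para position, and C7 carries a methyl group. Those two carbons share the one double bond of the ring. Each methylene gives up one hydrogen, H1 from C1 and H8 from C8, and the pair leaves as one molecule of dihydrogen. What remains on the right is a thiophene ring: C1-C7 and C3-C8 gain double-bond character, and C7-C3 drops to a single bond.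

A synthetic chemist wants one number from this: how high is the saddle point on the way there? This one saddle point can carry several numbers, all of them correct, so some questions come along. From which starting point is the height counted? How far does it move when the same structures go to another level of theory? What does a surrounding medium do to it? And where does the step end?

Start with the plain height. Unless something else is named, barriers are counted from the reactant at its lowest located minimum and given in electronic energy, in the gas phase, at ωB97M-V/def2-TZVP//B3LYP-D3(BJ)/def2-SVP. The loss of dihydrogen here carries a 62.7 kcal/mol barrier in electronic energy above the reactant at its lowest located minimum at ωB97M-V/def2-TZVP//B3LYP-D3(BJ)/def2-SVP in the gas phase.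

The left side is a single molecule, so no complex of two partners enters the count. The path itself starts from the minimum at its reactant end, and counted from there the calculation has a 62.7 kcal/mol barrier in electronic energy above the minimum at the reactant end of the path at ωB97M-V/def2-TZVP//B3LYP-D3(BJ)/def2-SVP in the gas phase.

Now for the energy method, with the structures left alone. Keeping the structures of the saddle point and of the minima on both sides as B3LYP-D3(BJ)/def2-SVP gave them, the barrier in electronic energy above the reactant at its lowest located minimum in the gas phase is 59.2 kcal/mol at B3LYP-D3(BJ)/def2-SVP, 63.3 kcal/mol at B3LYP-D3(BJ)/6-31G(d), 65.0 kcal/mol at M06-2X/6-311+G(d,p), 65.7 kcal/mol at ωB97X-D/6-311+G(d,p) and 62.7 kcal/mol at ωB97M-V/def2-TZVP. The level that made the geometries is the yardstick for the others, so take them in turn. Set against B3LYP-D3(BJ)/def2-SVP, B3LYP-D3(BJ)/6-31G(d)//B3LYP-D3(BJ)/def2-SVP raises the barrier, counted from the reactant at its lowest located minimum, by 4.1 kcal/mol; both barriers are in electronic energy in the gas phase. Next, set against B3LYP-D3(BJ)/def2-SVP, M06-2X/6-311+G(d,p)//B3LYP-D3(BJ)/def2-SVP raises the barrier, counted from the reactant at its lowest located minimum, by 5.8 kcal/mol; both barriers are in electronic energy in the gas phase. And then, set against B3LYP-D3(BJ)/def2-SVP, ωB97X-D/6-311+G(d,p)//B3LYP-D3(BJ)/def2-SVP raises the barrier, counted from the reactant at its lowest located minimum, by 6.5 kcal/mol; both barriers are in electronic energy in the gas phase.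

Last comes the medium: what happens to the barrier when a continuum stands in for the surrounding liquid? The barrier, counted from the reactant at its lowest located minimum, moves by 0.4 kcal/mol on the way from the gas phase into a conductor-like polarizable continuum model of acetonitrile, at B3LYP-D3(BJ)/def2-SVP, in electronic energy: the two values count as about the same, and the barrier, counted from the reactant at its lowest located minimum, moves by 0.8 kcal/mol on the way from the gas phase into the SMD (solvation model based on density) continuum model of acetonitrile, at B3LYP-D3(BJ)/def2-SVP, in electronic energy: the two values count as about the same. The barrier, counted from the reactant at its lowest located minimum, moves by 0.2 kcal/mol on the way from the gas phase into a conductor-like polarizable continuum model of toluene, at B3LYP-D3(BJ)/def2-SVP, in electronic energy: the two values count as about the same, and the barrier, counted from the reactant at its lowest located minimum, moves by 0.7 kcal/mol on the way from the gas phase into the SMD (solvation model based on density) continuum model of toluene, at B3LYP-D3(BJ)/def2-SVP, in electronic energy: the two values count as about the same.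

That leaves the right-hand side, the thiophene ring and dihydrogen. The step has a reaction energy of 15.2 kcal/mol in electronic energy between the minima at the two ends of the path at ωB97M-V/def2-TZVP//B3LYP-D3(BJ)/def2-SVP in the gas phase. The path shows a reaction energy of 14.7 kcal/mol in electronic energy between the minima at the two ends of the path at B3LYP-D3(BJ)/def2-SVP in the gas phase.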